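Which end of this azide ends up on which end of this alkyne, and how high is the barrier each way?

Let us begin with what the drawings tell us. The azide is `COC(=O)[N:7]=[N+:4]=[N-:2]`: an ester group sits directly on N7, then comes N4, and N2 stands bare at the end of the chain. The alkyne is `COC(=O)C[C:6]#[CH:5]`: C5 carries only its hydrogen, and C6 carries a methylene arm that ends in a methyl ester. So each molecule has one end with a group and one end without.

Two new bonds have to form, and there are two ways of pairing the ends. One pairing is `COC(=O)[N:7]=[N+:4]=[N-:2].COC(=O)C[C:6]#[CH:5]>>COC(=O)C[c:6]1[n:7](C(=O)OC)[n:4][n:2][cH:5]1`. N7-C6 forms and N2-C5 forms, which gives `COC(=O)Cc1cnnn1C(=O)OC`, with the ester group and the arm on neighbouring ring atoms. This path goes by the name substituted carbon at substituted nitrogen. The other pairing is `COC(=O)[N:7]=[N+:4]=[N-:2].COC(=O)C[C:6]#[CH:5]>>COC(=O)C[c:6]1[n:2][n:4][n:7](C(=O)OC)[cH:5]1`. N7-C5 forms and N2-C6 forms, which gives `COC(=O)C[c:6]1[cH:5][n:7](C(=O)OC)[n:4][n:2]1`, and here the ester group stands next to the hydrogen on C5. Its name is substituted carbon at terminal nitrogen.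

Now, what should one expect from the structures alone? The forecaster reasoned that the difference between the paths should come from two effects. The forecaster reasoned that the alkyne would have its largest orbital coefficients on C5. The ester group on the azide was thought to pull electron density out of the nitrogen chain, and the forecaster mistakenly assumed that the empty azide orbital would concentrate on N7, though in an azide it is larger on the terminal nitrogen, here N2. On that mistaken assumption, matching the large coefficients would pair C5 with N7 and C6 with N2. The second effect was thought to point the same way. The forecaster argued that the two substituents would end up adjacent on the path joining N7 to C6, and that the transition state would be compressed on that side. With C6 bonded to N2, the ester group would meet only the hydrogen on C5. The forecaster expected that the substituted carbon at terminal nitrogen path would have the lower barrier, and it guessed how large the gap would be.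

For the energies from here on, the level is ωB97M-V/def2-TZVP//B3LYP-D3(BJ)/def2-SVP in the gas phase, the energies are given in electronic energy and a barrier is counted from the separated molecules, unless something else is named.

Now the barriers. The blind forecast that the substituted carbon at terminal nitrogen path would have the lower barrier does not hold: the barrier in electronic energy above the separated molecules at ωB97M-V/def2-TZVP//B3LYP-D3(BJ)/def2-SVP in the gas phase on the substituted carbon at terminal nitrogen path, 20.7 kcal/mol, is higher than that on the substituted carbon at substituted nitrogen path, 17.6 kcal/mol. The size of the gap comes next: the blind forecast of 2.0 kcal/mol for the gap by which the substituted carbon at terminal nitrogen path would lie below the other, both barriers taken in electronic energy above the separated molecules at ωB97M-V/def2-TZVP//B3LYP-D3(BJ)/def2-SVP in the gas phase, came out 5.1 kcal/mol too large.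

What do the two transition states look like, then? One definition comes in handy for this: by bond order is meant the Wiberg bond order in the IAO basis, at B3LYP-D3(BJ)/def2-SVP. On the path that joins N7 to C6 and N2 to C5, N2-C5 at the transition state of the substituted carbon at substituted nitrogen path, 2.11 Å, is shorter than N7-C6, 2.24 Å. Now take the path that joins N7 to C5 and N2 to C6, where N7-C5 at the transition state of the substituted carbon at terminal nitrogen path, 2.20 Å, and N2-C6, 2.19 Å, are about the same. At the transition state of the substituted carbon at terminal nitrogen path, N2-C6 and N7-C5 are about equally far along.

Side by side, the barrier in electronic energy above the separated molecules at ωB97M-V/def2-TZVP//B3LYP-D3(BJ)/def2-SVP in the gas phase of the substituted carbon at terminal nitrogen path lies 3.1 kcal/mol above that of the substituted carbon at substituted nitrogen path. The substituted carbon at substituted nitrogen path is favoured over the substituted carbon at terminal nitrogen path, of the paths computed.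

How do the two transition states compare, one question at a time? Take the progress of the forming bonds: the mean share of their change in bond order that the two forming bonds have made at the transition state of the substituted carbon at substituted nitrogen path, 23%, and that at the transition state of the substituted carbon at terminal nitrogen path, 22%, are about the same. As for where they stand on the path, the transition state is early in both paths. Now the balance between the two forming bonds: the synchronicity at the transition state of the substituted carbon at substituted nitrogen path, 0.88, is smaller than that at the transition state of the substituted carbon at terminal nitrogen path, 0.98.

The two products come next: the reaction energy in electronic energy between the separate, relaxed molecules of the two sides at ωB97M-V/def2-TZVP//B3LYP-D3(BJ)/def2-SVP in the gas phase on the substituted carbon at substituted nitrogen path, -69.6 kcal/mol, and that on the substituted carbon at terminal nitrogen path, -69.8 kcal/mol, are about the same. One last pair of barriers comes from the functional and basis set of the geometries: the barrier in electronic energy above the separated molecules at B3LYP-D3(BJ)/def2-SVP in the gas phase on the substituted carbon at terminal nitrogen path, 13.9 kcal/mol, is higher than that on the substituted carbon at substituted nitrogen path, 10.2 kcal/mol.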